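Start with what sits on the reacting atoms. In `O=C(C(F)(F)F)[C:2]#[N+:7][S-:8]`, C2 carries a trifluoroacetyl group and is triple-bonded to N7, and S8 stands at the end of the chain, with a formal plus charge on N7 and a formal minus charge on S8. In `C1C[C:5](=[O:4])CCO1`, C5 is the carbonyl carbon of a six-membered ring: it is double-bonded to O4, has a methylene group on each side, and stands opposite the ring oxygen. The reaction as drawn is `O=C(C(F)(F)F)[C:2]#[N+:7][S-:8].C1C[C:5](=[O:4])CCO1>>O=C(C(F)(F)F)[C:2]1=[N:7][S:8][O:4][C:5]12CCOCC2`. The step drawn here, read from left to right, is a 1,3-dipolar cycloaddition of a nitrile sulfide to a carbonyl group. This way round is one of two ways in which these two partners could add; calculation alone does not settle which way such partners take in an experiment. Two new bonds are drawn, and each joins one partner to the other. C2-C5 forms, carbon to carbon. S8-O4 forms at the other end of the chain, sulfur to the carbonyl oxygen. The carbonyl bond C5-O4 drops to a single bond. C2-N7, drawn as a triple bond on the left, is drawn as a double bond on the right, and the product carries no formal charge on N7 or S8. The product holds a five-membered ring made up of C2, N7, S8, O4 and C5. C5 has four single bonds in the product: to O4, to C2 and to the two methylene groups, and it belongs to both rings. Each barrier stands above the separated molecules; every barrier here is an electronic energy at B3LYP-D3(BJ)/def2-SVP; the structures are the gas-phase ones throughout, and a solvent model is laid on them in single-point calculations. This step's barrier stands at 13.5 kcal/mol in the gas phase and at 14.9 kcal/mol in a conductor-like polarizable continuum model of toluene: a change of +1.4 kcal/mol. Across the 52 steps counted in this class, the shifts centre on a median of +1.9 kcal/mol, with eight of ten inside +1.2 kcal/mol to +2.7 kcal/mol; this step, itself not counted, lies within that span; such counts kept out most steps for which a remark of their own is given, as one is above. Should a further step of the class come up, add 1.9 kcal/mol to its barrier in the gas phase to estimate the one in the conductor-like model of toluene; the margin that goes with the estimate is 0.8 kcal/mol, the span's greatest distance from the median; such a margin leaves the continuum model's own error aside. Worked through for this step, 13.5 kcal/mol plus 1.9 kcal/mol equals 15.4 kcal/mol, and the calculation in the conductor-like model of toluene has 14.9 kcal/mol, so that 0.5 kcal/mol lies between the two, inside the margin; without the 1.9 kcal/mol of the rule the gap is 1.4 kcal/mol.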